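Here is the whole thing: `[cH:10]1ccc[c:1]([c:5]1-[c:3]1[c:6]([n+:9](o[n:4]1)[O-])-[c:7]1c(F)ccc[cH:2]1)[F:8]`. I start at the outer oxygen hanging off N9 and walk around the five-membered ring: N9, the ring oxygen, N4, C3, C6, then back to N9. That ring holds two nitrogens and one oxygen, and its only carbons, C3 and C6, are bonded to each other. Each carbon carries a benzene ring, which puts the two aryl groups side by side. From C6, the bond C6-C7 leads into the first one, where C7 has a fluorine-bearing carbon on one side and C2 on the other. From C3, the bond C5-C3 leads into the second one, where C5 has C1 and C10 as its neighbours. That bond is the part I follow. OrbMol v2 (a neural network potential) produced both geometries and energies. Looking at the atoms on each side of the bond, here is the inventory. Around C5-C3, C10 bears a hydrogen, C1 bears a fluorine, N4 is bare and C6 bears an aryl ring. The motion is a biaryl-type turn through the plane. Going through the plane brings C1 past N4 and C10 past C6.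

The drawing leaves several things open. How far do the two rings come into line along the way? How tight do the contacts on each edge get? Do the bond C5-C3 and the angle at C5 give way? Does the aryl group on C6 sit still? What does the passage cost, and where does it end up? The potential stands in for ωB97M-V in def2-TZVPD. Now the shape at the three points. In the starting form the twist of one ring against the other is about 50°, at the top of the barrier 7°, in the final form about 50°. At the top of the barrier the dihedral angle C1-C5-C3-C6 comes to 173°. Next, the two edges. At the top of the barrier, where C1 meets N4, F8···N4 is down to 2.62 Å. On the edge where C10 faces C6, the closest contact at the top of the barrier is H10···C7 at 2.43 Å. Then the hinge itself. C5-C3 is 1.47 Å at all three points, and the angle C1-C5-C3 stays at 122° throughout. And the neighbour on the ring. The group joined through C6-C7 turns as well.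

Last come the energies. Barriers count from the first minimum, in gas-phase electronic energy. The turn through the plane takes a barrier of 3.5 kcal/mol. The path began from one starting conformer. The end lies at 0.9 kcal/mol against the start, which counts as level. The passage with C1 facing C6 was not computed.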